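Which bonds have to be made and broken, atom label by atom label, in `[H]/N=C/[C:9](=[CH2:2])[CH2:3][C:5](C)(O)[NH2:4]>>[H]/[N:4]=[C:5](/C)O.[H]/N=C/[C:9]([CH3:2])=[CH2:3]`? The steps of one class all share one pattern of changing bonds between the same elements; in this step a carbon-hydrogen bond forms, a carbon-carbon bond breaks, a hydrogen-nitrogen bond breaks, a carbon-carbon single bond becomes a double bond, a carbon-nitrogen single bond becomes a double bond and a carbon-carbon double bond becomes a single bond; the members are steps that start from one molecule, taken from two public data sets and computed anew. In the steps of one class the same bonds change and the same ones share an atom; the members have at most 10 non-hydrogen atoms.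

Now read the reactant, `[H]/N=C/[C:9](=[CH2:2])[CH2:3][C:5](C)([NH2:4])O`, with me. It is an open chain, and you can start at C5, which carries a methyl group, a hydroxyl group, the amino nitrogen N4 and the methylene carbon C3. What does N4 hold? Two hydrogens, and one of them is H4. C3 is bonded to C9, and C9 bears two things: a double bond to the methylene end C2, and a carbon with one hydrogen that is double-bonded to a further nitrogen, which has a hydrogen of its own. Where does H4 go? To C2: the C2-H4 bond forms and the N4-H4 bond breaks. C5-C3 breaks in the same step. C5-N4 rises to a double bond, C3-C9 rises to a double bond, and C9-C2 drops to a single bond. At the saddle point the reacting atoms form a ring of six atoms: H4, N4, C5, C3, C9 and C2. And what comes out? Two molecules. In `[H]/[N:4]=[C:5](/C)O`, C5 is double-bonded to N4, which bears one hydrogen. In `[H]/N=C/[C:9](=[CH2:3])[CH3:2]`, C2 is now a methyl group on C9, and C3 is the new methylene end.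

Geometries from B3LYP-D3(BJ)/def2-SVP; on them electronic energies in the gas phase, barriers from the minimum at the reactant end of the path. At B3LYP/def2-SVP this step's barrier is 39.8 kcal/mol, at B3LYP-D3(BJ)/def2-SVP 38.8 kcal/mol: a move by -1.0 kcal/mol. Among the 62 steps of its class computed alike the median move is -0.8 kcal/mol; between -1.5 kcal/mol and -0.2 kcal/mol lie eight of ten: this step lies inside that span. Take the barrier at B3LYP/def2-SVP of a next step computed alike and add the median of its class; the barrier at B3LYP-D3(BJ)/def2-SVP should lie within 0.7 kcal/mol of that: of the steps counted, eight of ten or more bear that out. This step itself: 39.8 kcal/mol at B3LYP/def2-SVP against 38.8 kcal/mol at B3LYP-D3(BJ)/def2-SVP, 1.0 kcal/mol apart; with the median added 39.0 kcal/mol, 0.2 kcal/mol apart: within the allowance. This step belongs to the 62 steps counted. This step's barrier is better taken from ωB97M-V/def2-TZVP, which on the same geometries gives 48.1 kcal/mol.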